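`C[C@@H:7]1[C:8](=[NH2+])[C-:9]=[NH+:1][CH-:6]1`

The bonds that change lie in a ring of five atoms at the saddle point: N1, C6, C7, C8 and C9. These same atoms are joined in the reactant `C[C@@H:7]1[C:8](=[NH2+])[C-:9]=[NH+:1][CH-:6]1`, where C7 carries a methyl group, C8 carries an exocyclic iminium nitrogen, and formal charges are drawn on C6, C9 and N1. The product `C/[CH:7]=[CH:6]\[NH:1][C:9]#[C:8]N` is an open chain. Reading one drawing against the other, a single bond is cut: C7-C8 breaks. The rest is a reshuffling of bond orders along the remaining chain. C6-C7 rises to a double bond, giving the propenyl end, N1-C9 drops to a single bond, and C9-C8 gains multiple-bond character, drawn as a triple bond in the product, with the amino group left on C8 and now drawn singly bonded. N1 stays attached to both C6 and C9 and links the two unsaturated fragments. The whole step reads `C[C@@H:7]1[C:8](=[NH2+])[C-:9]=[NH+:1][CH-:6]1>>C/[CH:7]=[CH:6]\[NH:1][C:9]#[C:8]N`.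

A case of this kind is useful in a review for one narrow purpose. The saddle point and the minima on both sides were optimised once, and every further level is a single point on those structures. How high is the barrier at the level of the geometries, and what does each further level make of it? As a convention for what comes next, the level is B3LYP-D3(BJ)/def2-SVP in the gas phase and the energies are given in electronic energy, unless something else is named; a barrier is counted from the minimum at the reactant end of the path.

For the ring opening the calculation gives a barrier of 26.0 kcal/mol in electronic energy above the minimum at the reactant end of the path at B3LYP-D3(BJ)/def2-SVP in the gas phase. The accompanying change between the end points is a reaction energy of -9.5 kcal/mol in electronic energy between the minima at the two ends of the path at B3LYP-D3(BJ)/def2-SVP in the gas phase.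

The nearest relative in name is the same functional stripped of its dispersion correction. There the calculation gives a barrier of 26.6 kcal/mol in electronic energy above the minimum at the reactant end of the path at B3LYP/def2-SVP//B3LYP-D3(BJ)/def2-SVP in the gas phase, along with a reaction energy of -11.5 kcal/mol in electronic energy between the minima at the two ends of the path at B3LYP/def2-SVP//B3LYP-D3(BJ)/def2-SVP in the gas phase. Regarding the correction itself, at B3LYP-D3(BJ)/def2-SVP, in electronic energy, the D3(BJ) dispersion term moves the barrier, counted from the minimum at the reactant end of the path, by 0.6 kcal/mol, which counts as about the same.

The next level changes both functional and basis set. It yields a barrier of 28.6 kcal/mol in electronic energy above the minimum at the reactant end of the path at M06-2X/def2-TZVP//B3LYP-D3(BJ)/def2-SVP in the gas phase, and a reaction energy of -10.8 kcal/mol in electronic energy between the minima at the two ends of the path at M06-2X/def2-TZVP//B3LYP-D3(BJ)/def2-SVP in the gas phase. Set against the level of the geometries, going from B3LYP-D3(BJ)/def2-SVP to M06-2X/def2-TZVP//B3LYP-D3(BJ)/def2-SVP, in electronic energy in the gas phase, raises the barrier, counted from the minimum at the reactant end of the path, by 2.6 kcal/mol.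

The last level keeps that triple-zeta basis set and exchanges the functional once again. Here the calculation gives a barrier of 29.1 kcal/mol in electronic energy above the minimum at the reactant end of the path at ωB97M-V/def2-TZVP//B3LYP-D3(BJ)/def2-SVP in the gas phase. The energy between the end points is a reaction energy of -6.5 kcal/mol in electronic energy between the minima at the two ends of the path at ωB97M-V/def2-TZVP//B3LYP-D3(BJ)/def2-SVP in the gas phase. What these figures show concerns four levels and this one saddle point; which of them is right remains an open matter. For the final comparison with the starting level, going from B3LYP-D3(BJ)/def2-SVP to ωB97M-V/def2-TZVP//B3LYP-D3(BJ)/def2-SVP, in electronic energy in the gas phase, raises the barrier, counted from the minimum at the reactant end of the path, by 3.1 kcal/mol.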